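How far along its path does the saddle point of the step `COC(OC)[C@@H:7]1[O:5][C:6](=O)[C:9]1(C)C>>COC(OC)[CH:7]=[O:5].C[C:9](C)=[C:6]=O` lie, and how does that position compare with the other steps of its class?

At the reactant end of the path, before any bond has started to change, there is one molecule, `COC(OC)[C@@H:7]1[O:5][C:6](=O)[C:9]1(C)C`. Its ring has four atoms. Going round from the ring carbon that bears a hydrogen, these are C7, O5, C6 and C9, and C9 closes back onto C7. O5 is the ring oxygen of a cyclic ester, and C6 is the carbonyl carbon of that ester, with its carbonyl oxygen outside the ring. At the product end of the path there are two molecules. The aldehyde `COC(OC)[CH:7]=[O:5]` holds C7 and O5, and the ketene `C[C:9](C)=[C:6]=O` holds C9 and C6, with the carbonyl oxygen still on C6.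

As drawn, from left to right, this step is a [2+2] cycloreversion of a beta-lactone to a ketene and a carbonyl compound.

Two bonds break: C9-C7 and O5-C6. They are opposite sides of the ring, sides that share no atom. The other two ring bonds stay in place. C9-C6 rises to a double bond, and C7-O5 rises to a double bond. No bond forms between atoms that stand apart in the reactant, so the ring simply comes apart into two pairs of atoms that were already neighbours.

Groups sit on two of the four ring atoms, and both of these are carbons. C7 bears one hydrogen and a dimethoxymethyl group, a carbon with two methoxy groups and one hydrogen of its own. That carbon stays attached to C7 and stands next to the aldehyde carbon in the product. C7 is drawn with a defined configuration in the reactant, and the aldehyde has no such centre at C7. C9 bears two methyl groups and no hydrogen, so all four of its neighbours in the reactant are carbons: C6, C7 and the two methyl carbons. In the ketene it keeps both methyl groups. O5 bears nothing beyond its two ring neighbours and ends as the aldehyde oxygen on C7. C6 bears nothing beyond the carbonyl oxygen and ends between that oxygen and C9.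

Energies are electronic, at B3LYP-D3(BJ)/def2-SVP in the gas phase, counted from the minimum at the reactant end of the path; how far a bond has come means the share made of its change in Wiberg bond order between the path's two ends. 57.3 kcal/mol is the barrier, +30.3 kcal/mol the reaction energy. At the saddle point C9-C7 measures 2.11 Å (bond order 0.36) and O5-C6 measures 2.04 Å (bond order 0.27). 69%: so far, on the mean, the two breaking bonds have come at the saddle point; over 143 steps of the class, computed alike, the median is 62%, and the middle eight tenths run from 55% to 68%: this step lies at the upper edge of that span, within a point of its end. Halved at the median of their reaction energies, +25.4 kcal/mol, these steps show a median of 57% at the saddle points of the less uphill half and of 65% in the other half: in this class the bonds have come less far at the saddle points of the less uphill steps; this step is of the more uphill half. Its class beside two others computed alike, in the order of their median reaction energies; each gives that median and the median of how far the bonds have come at the saddle points: a 1,3-dipolar cycloaddition of a diazo compound to an alkyne, 233 steps: -44.0 kcal/mol, 27%; a transfer of two hydrogens from an amine borane to an imine, 36 steps: -19.1 kcal/mol, 38%; this step's class, 143 steps: +25.4 kcal/mol, 62%. On a next step of this step's class allow for 7 points to either side of the class's median: eight of ten or more of its steps lie within that; less far the less uphill that next step is.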